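Which bonds change in the step `N#Cc1ccc(/[CH:4]=[CH:2]/[CH2:7][B:5]2OCCO2)cc1>>N#Cc1ccc([C@@H:4]([CH:2]=[CH2:7])[B:5]2OCCO2)cc1`, and what barrier does the calculation give for it?

C4 carries a hydrogen and a benzene ring, and that ring bears a cyano group para to the ring carbon bound to C4. C2, next to C4, carries a hydrogen and is joined to C4 by a double bond drawn trans: the benzene ring on C4 and C7 on C2 lie on opposite sides of it. C7 is a methylene carbon whose other bond goes to B5. B5 carries two oxygens. The ring that holds the boron is five-membered: one boron, two oxygens and two methylene carbons. The step drawn here, read from left to right, is a 1,3-borotropic shift of an allylboron compound.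

The reactant `N#Cc1ccc(/[CH:4]=[CH:2]/[CH2:7][B:5]2OCCO2)cc1` is neutral and has no formal charges. Its boron has three bonds, two to oxygen and one to carbon. C4, C2 and C7 form the allyl chain, and B5 stands on the C7 end of that chain. Four bonds change. B5-C4 forms and B5-C7 breaks. C7-C2 rises to a double bond, and C2-C4 drops to a single bond. No hydrogen changes its carbon, and no bond of the benzene ring, the cyano group or the boron-oxygen ring changes. The product `[CH2:7]=[CH:2][C@@H:4]([B:5]1OCCO1)c1ccc(C#N)cc1` is an isomer of the reactant. New in it is a vinyl group, C2-C7, with C7 as its methylene end. C4 now bears B5, the benzene ring, the hydrogen and the vinyl group, and it is drawn as a stereocentre with one configuration.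

Barriers from the reactant at its lowest located minimum, in electronic energy, in the gas phase, on geometries optimised at B3LYP-D3(BJ)/def2-SVP. The barrier of this step: 41.8 kcal/mol at B3LYP-D3(BJ)/def2-SVP; 40.4 kcal/mol at ωB97M-V/def2-TZVP; the move, -1.4 kcal/mol. Its class, 49 steps computed alike, has a median of -1.6 kcal/mol for that change, with eight of ten from -2.9 kcal/mol to -0.7 kcal/mol: this step lies inside that span. In eight of ten or more of these steps the class's median, added to the barrier at B3LYP-D3(BJ)/def2-SVP, gave the barrier at ωB97M-V/def2-TZVP to within 1.3 kcal/mol: on a next step of the class computed alike allow for that much. For this step the sum is 40.2 kcal/mol and the barrier at ωB97M-V/def2-TZVP 40.4 kcal/mol: 0.2 kcal/mol apart, within the allowance; without the median added the miss is 1.4 kcal/mol; this step is one of the 49 steps counted.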